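`COc1cccc(-c2ccc(-[c:2]3[n:3][s:9][c:7](=O)[o:6]3)o2)c1`

A furan ring stands on C2 and a carbonyl oxygen on C7 in the reaction as drawn: `COc1cccc(-c2ccc(-[c:2]3[n:3][s:9][c:7](=O)[o:6]3)o2)c1>>COc1cccc(-c2ccc([C:2]#[N+:3][S-:9])o2)c1.O=[C:7]=[O:6]`. The step drawn here, read from left to right, is a loss of carbon dioxide from a 1,3,4-oxathiazol-2-one to a nitrile sulfide.

Note to self, reactant `COc1cccc(-c2ccc(-[c:2]3[n:3][s:9][c:7](=O)[o:6]3)o2)c1`: walk the five-membered ring by its labels, C2, N3, S9, C7, O6 and back to C2. C2 carries no hydrogen; its three neighbours are N3, O6 and a furan carbon. The furan is joined through both carbons next to its oxygen, on one side to C2, on the other to a phenyl ring. That phenyl ring has a methoxy group meta to the furan. Neither aryl ring has a bond on the list of changes. N3 has just two neighbours, C2 and S9. S9 also has two, N3 and C7. C7 holds S9, O6 and the unlabelled carbonyl oxygen.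

Now the changes. Two bonds break: C2-O6 and S9-C7. Those two breaks open the ring, and C7 leaves with both its oxygens. The nitrogen-sulfur bond stays in place, and no pair of atoms that was unbonded becomes bonded. C7-O6 rises to a double bond, giving `O=[C:7]=[O:6]`, where C7 bears two doubly bonded oxygens, O6 being one of them. The other fragment is `COc1cccc(-c2ccc([C:2]#[N+:3][S-:9])o2)c1`. New in it is the triple bond drawn for C2-N3, with the furan still on C2. N3 now bears a formal positive charge, and S9, bonded to N3 alone, is the terminal atom with a formal negative charge.

Counted from the reactant at its lowest located minimum: electronic energies, gas phase, geometries from B3LYP-D3(BJ)/def2-SVP throughout. 34.9 kcal/mol at B3LYP-D3(BJ)/def2-SVP, 34.2 kcal/mol at B3LYP-D3(BJ)/def2-TZVP: this step's barrier moves by -0.7 kcal/mol between the two. The 170 steps of its class computed alike show -0.6 kcal/mol in the median for that change, eight of ten between -1.0 kcal/mol and -0.3 kcal/mol: this step lies inside that span. In eight of ten or more of these steps the class's median, added to the barrier at B3LYP-D3(BJ)/def2-SVP, gave the barrier at B3LYP-D3(BJ)/def2-TZVP to within 0.4 kcal/mol: on a next step of the class computed alike allow for that much. This step's own sum, 34.3 kcal/mol, misses its barrier at B3LYP-D3(BJ)/def2-TZVP by 0.1 kcal/mol: within the allowance; taken as it is, the barrier at B3LYP-D3(BJ)/def2-SVP misses that at B3LYP-D3(BJ)/def2-TZVP by 0.7 kcal/mol; this step is itself among the 170 steps counted. With the geometries unchanged, a better level, ωB97M-V/def2-TZVP, gives this step a barrier of 42.7 kcal/mol.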